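What does it cost to close this ring?

`c1ccsc1[C@@H]([N:7](CCN(C)C)CCC[CH2:5][Br:8])C(NCc1cc(cc(C(F)(F)F)c1)C(F)(F)F)=O>>C1[N+:7]([C@H](c2cccs2)C(NCc2cc(cc(C(F)(F)F)c2)C(F)(F)F)=O)(CCN(C)C)[CH2:5]CC1.[Br-:8]`

The change drawn is a displacement of bromide by an amine of the same chain, which closes a ring.

Take the left side. N7 carries three carbon arms and no formal charge. One arm is a chain of four carbons whose terminal carbon, C5, is a methylene group bearing Br8. The second arm ends in a dimethylamino group, and no bond of that group changes in the drawn step. The third is a single carbon bearing a thiophene ring and an amide, whose nitrogen holds a benzyl group with two trifluoromethyl groups.

On the right side, N7 bears four carbons and a formal positive charge, and bromide stands apart as the anion. The product holds a five-membered ring of one nitrogen and four carbons. Two bonds change: N7-C5 forms and C5-Br8 breaks, and C5 is the atom they share.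

How stretched is C5-Br8 at the transition state, and how close do N7 and C5 stand there? In the reactant, the computation yields a C5-Br8 separation of 1.95 Å at the reactant end of the path. The transition state shows lengths of 2.04 Å for N7-C5 and 2.46 Å for C5-Br8 at the transition state. The optimised product has an N7-C5 distance of 1.52 Å in the path's last minimum.

Lengths are one measure, and a second comes next: the Wiberg bond orders were taken from GFN2-xTB. How much of each bond stands at the transition state? The computed structure carries a bond order of 0.32 for N7-C5 in the transition structure and a bond order of 0.56 for C5-Br8.

Now the price of the ring.

The origin of coordinates and energies is the neural network potential OrbMol v2.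

For the energies, barriers count from the reactant-side minimum, as gas-phase free energy (low modes after Grimme, 298 K, 1 atm), unless said otherwise. How high is the climb? The calculation gives this ring closure a barrier of 28.9 kcal/mol. And where does the step finish? For the cyclic cation and bromide, the computed result is a reaction energy of -2.5 kcal/mol, from the first minimum to the last, the products staying together as an ion pair. The path started from one starting conformer. The potential was built to copy ωB97M-V/def2-TZVPD.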